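To make in `CC(=O)[CH:1]=[N+:7]=[N-:9].CCO[C:3](C)=[CH2:5]>>CCO[C@@:3]1(C)[N:9]=[N:7][C@@H:1](C(C)=O)[CH2:5]1`: C1-C5 and N9-C3. To break outright: nothing. C1-N7 drops to a single bond and C5-C3 drops to a single bond, and N7-N9 stands as a double bond on both sides of the arrow.

Left partner, the diazo ketone: an acetyl group stands on C1, C1 carries one hydrogen, a double bond joins C1 to N7, and a second double bond joins N7 to N9. Formal charges as drawn: plus on N7, minus on N9. Right partner, the enol ether: C3 bears an ethoxy group through its oxygen and a methyl group, and a double bond joins C3 to C5, a methylene end.

Now read across the arrow. The chain C1, N7, N9 has two ends, the alkene has two ends, and each end finds a partner: C1 bonds to C5, N9 bonds to C3. Three atoms from one molecule and two from the other make a ring of five atoms in the product. Walking round it as drawn: C3 to N9, N9 to N7, N7 to C1, C1 to C5, C5 back to C3.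

The formal charges on N7 and N9 are gone in the product, which is neutral at every atom as drawn. C1 keeps its acetyl group and its hydrogen, C3 keeps its ethoxy and methyl groups, and C5 ends up as a ring methylene between C1 and C3. C1 and C3 are both stereocentres in the product as drawn. All of this happens in the same step, and the calculation finds one saddle point for it. In that transition state the acetyl carbonyl group is s-trans to the reacting C1-N7 double bond, and the reacting atoms form a ring of five atoms.

No structure was relaxed in a solvent: each number there rests on single points at the gas-phase geometries and is set against the gas phase; energies are electronic, at B3LYP-D3(BJ)/def2-SVP, the barrier counted from the complex of the two partners; 0.5 kcal/mol or less counts as about the same. The calculation finds a barrier of 22.5 kcal/mol in the gas phase. Acetonitrile raises the barrier by 1.2 kcal/mol in the conductor-like model and raises it by 0.9 kcal/mol in SMD. Toluene raises the barrier by 0.6 kcal/mol in the conductor-like model and raises it by 0.3 kcal/mol in SMD: the second counts as about the same as in the gas phase. Acetonitrile leaves the barrier 0.6 kcal/mol above where toluene leaves it, both in the conductor-like model. Charges are IAO charges. The labelled atoms are C1, N7 and N9 of the diazo ketone and C3 and C5 of the enol ether: at them C1-C5 and N9-C3 form, and C1-N7 and C5-C3 drop to single bonds. The labelled atoms bear 0.33 e less charge, whatever its sign, at the transition state than at the reactant end of the path. In every 100 steps computed alike whose labelled atoms bear over 0.10 e less charge, signs aside, at the transition state, acetonitrile in the conductor-like model lowers the barrier in 31, raises it in 34 and leaves it about the same in 35: this step belongs to the 34 with the higher barrier; in SMD acetonitrile raises this step's barrier.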